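Here is the step on our board: `CC[N+:6](=[CH2:3])[CH-:9][C:2](C)=[C:5](C)[CH3:4]>>CC[N:6]([CH3:3])/[CH:9]=[C:2](/C)[C:5](C)=[CH2:4]`. We start with what sits around the reacting atoms. N6 carries an ethyl group and has two further neighbours: C3, a methylene end, and C9, which bears one hydrogen. N6 has the formal positive charge and C9 the formal negative one. C9 is joined to C2, which carries a methyl group and a double bond to C5. C5 carries two methyl groups, and C4 is one of them, with H4 on it.

The step drawn here, read from left to right, is a [1,6] shift of hydrogen from a methyl group, cis to the dipole on the far carbon of the vinyl group, to the methylene end of a vinyl azomethine ylide, giving an N-methyl-1-aminodiene.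

We can read the bond changes from the drawing. The H4-C4 bond breaks and the H4-C3 bond forms. C4-C5 rises to a double bond and C2-C9 rises to a double bond. C5-C2 drops to a single bond and N6-C3 drops to a single bond.

So we have one saddle point between these two structures, and we ask two things. How high is it? And what happens to that height as we change the kind of energy we quote?

Let us fix our convention: unless the sentence names something else, read every energy as electronic energy at ωB97M-V/def2-TZVP on geometries from B3LYP-D3(BJ)/def2-SVP in the gas phase and every barrier as measured from the reactant at its lowest located minimum. For the bare electronic energy, the calculation gives a barrier of 6.9 kcal/mol in electronic energy above the reactant at its lowest located minimum at ωB97M-V/def2-TZVP//B3LYP-D3(BJ)/def2-SVP in the gas phase.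

Now we bring in the vibrations, one term at a time. With zero-point energy in the count, we arrive at a barrier of 5.3 kcal/mol in electronic energy with zero-point energy above the reactant at its lowest located minimum at ωB97M-V/def2-TZVP//B3LYP-D3(BJ)/def2-SVP in the gas phase. We can also follow the same move at the smaller level: going from electronic energy to electronic energy with zero-point energy at B3LYP-D3(BJ)/def2-SVP in the gas phase lowers the barrier, counted from the reactant at its lowest located minimum, by 1.6 kcal/mol.

Next on the board comes a barrier of 4.4 kcal/mol in enthalpy above the reactant at its lowest located minimum at ωB97M-V/def2-TZVP//B3LYP-D3(BJ)/def2-SVP in the gas phase. The same comparison for enthalpy reads like this: going from electronic energy to enthalpy at B3LYP-D3(BJ)/def2-SVP in the gas phase lowers the barrier, counted from the reactant at its lowest located minimum, by 2.5 kcal/mol.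

Turning to free energy, we write down a barrier of 6.4 kcal/mol in free energy (harmonic, 1 atm) above the reactant at its lowest located minimum at ωB97M-V/def2-TZVP//B3LYP-D3(BJ)/def2-SVP in the gas phase. Here the comparison comes out differently: going from electronic energy to free energy (harmonic, 1 atm) at B3LYP-D3(BJ)/def2-SVP in the gas phase moves the barrier, counted from the reactant at its lowest located minimum, by 0.5 kcal/mol: the two values count as about the same. Changing the treatment of the low modes, we reach a barrier of 6.2 kcal/mol in free energy (low modes after Grimme, 1 atm) above the reactant at its lowest located minimum at ωB97M-V/def2-TZVP//B3LYP-D3(BJ)/def2-SVP in the gas phase.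

One choice remains on our board. The standard state of a free energy is the agreed pressure or concentration of each species to which that free energy refers. Changing it in the harmonic treatment, we have a barrier of 6.4 kcal/mol in free energy (harmonic, 1 M) above the reactant at its lowest located minimum at ωB97M-V/def2-TZVP//B3LYP-D3(BJ)/def2-SVP in the gas phase. With the low modes treated as before, we have a barrier of 6.2 kcal/mol in free energy (low modes after Grimme, 1 M) above the reactant at its lowest located minimum at ωB97M-V/def2-TZVP//B3LYP-D3(BJ)/def2-SVP in the gas phase.

Where does the step lead? The path shows a reaction energy of -22.1 kcal/mol in electronic energy between the minima at the two ends of the path at B3LYP-D3(BJ)/def2-SVP in the gas phase. The step shows a reaction energy of -25.7 kcal/mol in electronic energy between the minima at the two ends of the path at ωB97M-V/def2-TZVP//B3LYP-D3(BJ)/def2-SVP in the gas phase.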